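Which bonds change in `C[C:6](C)=[S+:8][O-:7].CC(=O)O[C:2]1=[CH:5]CCC1>>CC(=O)O[C@:2]12CCC[C@H:5]1[C:6](C)(C)[S:8][O:7]2`, and what barrier belongs to this step?

The bonds to be made are C6-C5 and O7-C2; C6-S8 drops to a single bond and C5-C2 drops to a single bond. As drawn, from left to right, this step is a 1,3-dipolar cycloaddition of a sulfine (a thiocarbonyl oxide) to an alkene. The group on the reacting carbon of the ring sits under the dipole's middle atom, and the ring that holds the reacting double bond points away from that atom.

In the sulfine `C[C:6](C)=[S+:8][O-:7]`, C6 carries two methyl groups and a double bond to S8; S8 bears a formal positive charge and is joined to O7, which bears a formal negative charge. In the alkene `CC(=O)O[C:2]1=[CH:5]CCC1`, the double bond between C2 and C5 lies in a five-membered carbon ring; C2 carries the acetate group through its ester oxygen, and C5 carries one hydrogen. The product `CC(=O)O[C@:2]12CCC[C@H:5]1[C:6](C)(C)[S:8][O:7]2` has two five-membered rings fused at C5-C2: the carbon ring and a ring of C2, C5, C6, S8 and O7. In it S8 and O7 carry no formal charge, and C2 bears both the ester oxygen and O7.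

A barrier is counted from the separated molecules; all barriers rest on electronic energies from B3LYP-D3(BJ)/def2-SVP; every structure stays as optimised in the gas phase; a solvent model changes the energy alone. For this step the calculation gives a barrier of 10.5 kcal/mol in the gas phase and of 13.3 kcal/mol in a conductor-like polarizable continuum model of acetonitrile: the change of medium shifts the barrier by +2.8 kcal/mol. Among the steps counted for the class, 492 in all, this change of medium moves the barrier by +2.5 kcal/mol in the median; +1.2 kcal/mol to +3.6 kcal/mol covers eight of ten steps; this step is not one of the counted; it lies within that span. With a further step of the class in view, its barrier in the gas phase plus 2.5 kcal/mol stands for the one in the conductor-like model of acetonitrile, plus or minus 1.3 kcal/mol, the farthest that the span runs from its median; the margin speaks of the shift alone and leaves open whether the continuum model is right; the margin of this class is larger than half of its median shift (1.3 kcal/mol against 2.5 kcal/mol): in eight of ten counted steps the barrier shifts the same way, by +1.2 kcal/mol at one end and +3.6 kcal/mol at the other. Worked through for this step, 10.5 kcal/mol plus 2.5 kcal/mol equals 13.0 kcal/mol; in the conductor-like model of acetonitrile the calculation finds 13.3 kcal/mol, so that 0.3 kcal/mol lies between the two, inside the margin; the barrier in the gas phase, left as it is, lies 2.8 kcal/mol from the value computed in the conductor-like model of acetonitrile. Oxidised sulfur needs a larger basis than def2-SVP. For steps of this kind the more reliable ωB97M-V/def2-TZVP puts the gas-phase barrier about 12 kcal/mol higher than B3LYP-D3(BJ)/def2-SVP does, which would make it about 22 kcal/mol for this step.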